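Start with the groups on the reacting atoms, in the step as drawn: `C/[N:7]=[N+:2](\C)[N-:8]C(=O)C(F)(F)F.FC(F)(F)[C:6]#[CH:4]>>C[N:7]1[N:2](C)[N:8](C(=O)C(F)(F)F)[CH:4]=[C:6]1C(F)(F)F`. As drawn, from left to right, this step is a 1,3-dipolar cycloaddition of an azimine to an alkyne. Note to self, read the chain end to end. The azimine is an open chain of three nitrogens, N7, N2 and N8. N7 is one end: it carries a methyl group and is drawn with a double bond to N2. N2 is the middle atom: it carries the second methyl group and the formal positive charge. N8 is the other end: it carries the formal negative charge and a trifluoroacetyl group, attached through the carbonyl carbon. That puts a trifluoromethyl group on the carbonyl carbon next to N8. The two ends of the chain carry different groups, then, and watch out for that when matching ends. The other molecule is a terminal alkyne of three carbons, with C6-C4 as its triple bond. C4 bears one hydrogen. C6 bears a trifluoromethyl group directly. Now the bonds. Two bonds form, both between the two molecules: N7-C6 and N8-C4. The end with the methyl group joins the alkyne carbon with the trifluoromethyl group, and the end with the trifluoroacetyl group joins the alkyne carbon with the hydrogen. N7-N2 drops to a single bond. C6-C4 drops to a double bond. N2-N8 is drawn as a single bond on both sides. New in the product is a five-membered ring of N7, N2, N8, C4 and C6, drawn with no formal charges. N7 now bears C6 as a ring neighbour, and N8 now bears C4. On geometries from B3LYP-D3(BJ)/def2-SVP throughout: electronic energies in the gas phase, with barriers from the complex of the two partners. From the separated molecules this step's barrier at B3LYP-D3(BJ)/def2-SVP reads 1.7 kcal/mol; they first bind to a complex 11.1 kcal/mol below them, and from that complex the barriers here are counted. The depth of the complex is no sharp number here: in a double-zeta basis close partners borrow each other's basis functions, and that lowers both the complex and the transition state by a few kcal/mol against the separated molecules. +1.9 kcal/mol: by so much this step's barrier moves from B3LYP-D3(BJ)/def2-SVP, 12.8 kcal/mol, to B3LYP-D3(BJ)/def2-TZVP, 14.7 kcal/mol. Over 304 steps of the class, computed alike, that change has a median of +2.2 kcal/mol; its middle eight tenths run from +1.6 kcal/mol to +2.8 kcal/mol: this step lies inside that span. What to allow for on a next step of this class computed alike: 0.6 kcal/mol around the barrier at B3LYP-D3(BJ)/def2-SVP with the class's median added, as in eight of ten or more of these steps. On this step itself 12.8 kcal/mol with the median added gives 15.0 kcal/mol, 0.3 kcal/mol from the 14.7 kcal/mol at B3LYP-D3(BJ)/def2-TZVP: within that allowance; without the median added the miss is 1.9 kcal/mol; this step is one of the 304 steps counted.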